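How high is the barrier for closing this open chain into a cage, and what does its transition state look like?

Let us begin with what the forecaster had. It could see the drawn structures, the bonds that change, the level and the medium, and it could see none of the calculation's numbers. How much the climb would cost and how far the bonds would have come at its top, it had to reason out. Here is the step it looked at: `[H]/[N:7]=[C:1](C)\[C:2](C)=[C:8](\C)O>>C[C:1]12[NH:7][C:2]1(C)[C:8]2(C)O`.

Read the drawing slowly. The reactant is an open chain running N7, C1, C2, C8, with a double bond between N7 and C1 and another between C2 and C8. N7 carries a hydrogen, C1 and C2 carry one methyl group each, and C8 carries a methyl group and a hydroxyl group. Two bonds form, C8-C1 and C2-N7, so each end of the chain reaches across to the inner atom that is farther from it. C8-C2 drops to a single bond, and C1-N7 drops to a single bond. In the product N7 and C8 each bridge C1 and C2, so two three-membered rings share one edge.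

Now for the forecaster's thinking. The forecaster reasoned that the conjugation along the chain would be given up while two three-membered rings were being built. The forecaster argued that a concerted suprafacial closure would be symmetry-disfavored. The forecaster judged that these costs should fix the height of the barrier. On the two new bonds, the forecaster mistakenly reasoned that the hydroxyl group should make C8 electron-rich, when in an enol it enriches the far carbon, here C2, and argued from that premise that C8 should attack the electrophilic imine carbon C1. The forecaster thought the nitrogen lone pair would have to bend toward C2 and that this reorganisation would lag. The methyl groups should also lengthen both forming bonds. The forecaster expected C8-C1 to be the shorter of the two at the transition state, with both still longer than in the product. The forecaster concluded that a strongly uphill step should reach a late transition state resembling the product.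

With that in mind, let us turn to the calculation, beginning with the energies. Unless something else is named, an energy here is an electronic energy at ωB97M-V/def2-TZVP on geometries from B3LYP-D3(BJ)/def2-SVP in the gas phase, and a barrier is counted from the minimum at the reactant end of the path. Chain and cage are separated by a reaction energy of 39.5 kcal/mol in electronic energy between the minima at the two ends of the path at ωB97M-V/def2-TZVP//B3LYP-D3(BJ)/def2-SVP in the gas phase. Between those two ends the calculation gives a 90.3 kcal/mol barrier in electronic energy above the minimum at the reactant end of the path at ωB97M-V/def2-TZVP//B3LYP-D3(BJ)/def2-SVP in the gas phase. The blind forecast of 64.0 kcal/mol for the barrier in electronic energy above the minimum at the reactant end of the path at ωB97M-V/def2-TZVP//B3LYP-D3(BJ)/def2-SVP in the gas phase came out 26.3 kcal/mol too low.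

Next, the top of the climb. It is a saddle point with a single imaginary frequency of 675i cm-1, and the path has a single stage. The reacting atoms form a ring of four atoms at the transition state. Of the stretching of the two forming bonds in the imaginary mode, C8-C1 makes up 75%.

Now take each new bond in turn. For the new carbon-carbon bond the calculation has C8-C1 at 1.51 Å at the product end of the path and C8-C1 at 1.75 Å at the transition state. The forecast of 2.05 Å for C8-C1 came out 0.30 Å too long. The new bond from N7 to C2 shows C2-N7 at 1.49 Å at the product end of the path and C2-N7 at 2.13 Å at the transition state. The forecast of 2.15 Å for C2-N7 came out 0.02 Å too long, which counts as a hit.

Lengths are one measure, and bond orders give us another. Bond orders are Wiberg bond orders in the IAO basis and charges are IAO charges, at B3LYP-D3(BJ)/def2-SVP. The two new bonds have a C8-C1 bond order of 0.62 at the transition state and a C2-N7 bond order of 0.54. The other two changing bonds have a C8-C2 bond order of 1.08 and a C1-N7 bond order of 1.14. C8-C1 stands at 66% of its change in bond order, and C2-N7 stands at 56% of its change in bond order. The two forming bonds have made 61% of their change in bond order on average, and the calculation gives a synchronicity of 0.91 at the transition state. The blind forecast that the transition state would be late holds: the saddle point is late.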